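Start with the groups next to the metal in this rhodium step: `[RhH:4]<-1(<-[C-:5]#[O+])(<-[C-]#[O+])(<-[CH2:3]=[CH:2]1Cc1c(C(OC)=O)[n+]([O-])c2cc(C)c(cc2[n+]1[O-])C)<-[P](C1CCCCC1)(C1CCCCC1)C1CCCCC1>>[Rh:4](<-[P](C1CCCCC1)(C1CCCCC1)C1CCCCC1)(<-[C-]#[O+])(<-[C-:5]#[O+])[C@@H:2](Cc1[n+](c2cc(c(cc2[n+]([O-])c1C(=O)OC)C)C)[O-])[CH3:3]`. In the starting complex Rh4 bears tricyclohexylphosphine and two carbon monoxide ligands, and H4 and the alkene C2-C3 complete the set around it. Arrows mark ligand atoms that lend electrons to the metal, and arrows from neighbouring carbons stand for one side-on hold. For those of us who care mostly about the ring, C2 carries a methylene that leads to a quinoxaline core with an ester, nitrogen oxides and a pair of methyl groups on its benzene ring. The step is a hydride shift from rhodium to the end carbon of a bound alkene. By the drawing, C3-H4 forms, and Rh4-H4 and Rh4-C3 break. Behind the energies and coordinates stands the neural network potential OrbMol v2. The alkene starts turned across the bond from Rh4 to H4 and must line up on the way.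

The forecaster saw the drawing, the type of step and a note on the start, and no number. It pictured a crowded, electron-full hydride and charged part of the barrier to the turn of the alkene, which cost back-donation that the carbonyls already competed for. It then let the hydrogen slide to the end carbon C3 while Rh4 stayed on C2. It judged this branched route the poorer one sterically, with the methylene pushed toward the phosphine and a secondary alkyl a weaker ligand, though it allowed the electron-poor ring a little help with the hydride transfer. Since hydride migration on rhodium seemed intrinsically easy, it settled on a moderate barrier. It took the product, an electron-short alkyl that had lost the alkene's hold, to be slightly uphill, with some energy perhaps recovered through a contact from the new methyl group or a nitrogen oxide oxygen. At the saddle point it pictured the hydrogen still firmly held by the metal and bridging tightly toward a C3 still far away.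

Now the calculation, and the geometry comes first. How far has the hydrogen travelled at the top? Before the step Rh4-H4 is 1.55 Å, at the saddle point 1.63 Å, and C3-H4 passes from 1.53 Å at the saddle to 1.09 Å after the step. The guess of 1.64 Å for Rh4-H4 at the saddle proved 0.01 Å too long, and on C3-H4 at the transition state the forecaster named 1.70 Å, which is 0.17 Å too long. Rh4-C3 is 2.22 Å at the saddle, and Rh4-C2 comes to 2.14 Å at the saddle. At the transition state C2-C3 stands at 1.44 Å; it is 1.39 Å before the step and 1.53 Å after the step. The angle C2-Rh4-H4 is 74° in the transition state. Before the step Rh4-C5 is 1.93 Å, at the saddle point 1.89 Å.

OrbMol v2 was fitted to ωB97M-V/def2-TZVPD, and a small network taught at that level on like steps corrected the electronic energies. What does the climb cost? The measure is gas-phase electronic energy, from the starting minimum. The step needs a climb of 19.6 kcal/mol to the saddle point. The barrier is that of one starting conformer. The guess for the barrier, 13.0 kcal/mol, lay 6.6 kcal/mol too low. The step ends 2.6 kcal/mol below its start, and the alkyl product then faces a barrier that comes to 22.2 kcal/mol for the way back. For end minus start the guess was 4.0 kcal/mol, 6.6 kcal/mol too high.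

Keep the limits in view when you use these figures. Forms with the ligands rearranged were not computed. Zero-point energy is not part of the electronic energies, and a hydrogen moves in this step. The other steps of the cycle were not computed.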